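Notes to self on the fragmentation of `C=[CH:4][C:8](C)(C)[C:6](=O)[NH:5]O`, starting with what sits where. C8 is a quaternary carbon: it carries two methyl groups, the vinyl carbon C4 and the carbonyl carbon C6. C6 bears the carbonyl oxygen and the nitrogen N5. N5 carries one hydrogen and a hydroxyl group. C4 is the inner carbon of the vinyl group, so it has a double bond to a terminal methylene and one hydrogen.

The products are `C[C:8](C)=[C:6]=O` and `C=[CH:4][NH:5]O`. Reading the labels across: the vinyl group ends up on nitrogen, so N5-C4 forms. C8-C4 breaks, which frees the vinyl carbon from the quaternary centre. N5-C6 breaks, which separates the nitrogen fragment from the carbonyl carbon. C8-C6 rises to a double bond, giving the cumulated carbon-carbon-oxygen unit of the first product. The reacting atoms C4, C8, C6 and N5 form a ring of four atoms at the transition state.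

Questions to carry along the path. How high is the barrier? Where on the path does the transition state lie? Do N5-C4 and N5-C6 change together or one after the other?

Two conventions before any number. For the bonding, bond orders are Wiberg bond orders in the IAO basis. For the energetics, energies are given in electronic energy at B3LYP-D3(BJ)/def2-SVP in the gas phase, unless something else is named, and a barrier is counted from the minimum at the reactant end of the path.

Now walk from the reactant end. The thing to watch at the first stop is the distance between N5 and C4, next to the two old bonds that hold the ring atoms: at 25% of the stretch of the path in which the bonds change the electronic energy at B3LYP-D3(BJ)/def2-SVP in the gas phase is 55.3 kcal/mol above the minimum at the reactant end of the path, with N5-C4 at 1.83 Å (bond order 0.45), C8-C4 at 1.66 Å (0.90), N5-C6 at 1.48 Å (0.89).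

Next question: where is the top? In the calculation, the transition state comes at 49% of the stretch of the path in which the bonds change. The geometry level's own path tops out with a barrier of 80.2 kcal/mol in electronic energy above the minimum at the reactant end of the path at B3LYP-D3(BJ)/def2-SVP in the gas phase. A single-point check on the same geometries yields a barrier of 82.5 kcal/mol in electronic energy above the minimum at the reactant end of the path at ωB97M-V/def2-TZVP//B3LYP-D3(BJ)/def2-SVP in the gas phase.

For the nitrogen, which trades one carbon partner for another, the sequence question has a computed answer: along the path N5-C4 changes before N5-C6. As markers for this, N5-C4 is half changed at 33% of the stretch of the path in which the bonds change, and N5-C6 is half changed at 63% of that stretch.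

Last stop, the product end of the stretch. What to look at here is the pair of fragments: the nitrogen with its new vinyl partner, and the gaps from C4 to C8 and from N5 to C6. The optimised path has this: at 99% of the stretch of the path in which the bonds change the electronic energy at B3LYP-D3(BJ)/def2-SVP in the gas phase is 50.4 kcal/mol above the minimum at the reactant end of the path, with N5-C4 at 1.40 Å (bond order 1.09), C8-C4 at 2.80 Å (0.01), N5-C6 at 2.21 Å (0.13).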